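`CCC[C:10](=[C:4]=[O:6])[C:2](C)=[O:1].C[C:7]#[CH:5]>>CCC[c:10]1[c:4](=[O:6])[c:7](C)[cH:5][o:1][c:2]1C`

`CCC[C:10](=[C:4]=[O:6])[C:2](C)=[O:1].CO[C:7]#[CH:5]>>CCC[c:10]1[c:4](=[O:6])[c:7](OC)[cH:5][o:1][c:2]1C`

The two reactions shown share their class: either one, taken from left to right as drawn, is a [4+2] cycloaddition of an alpha-oxoketene with an alkyne to a 4H-pyran-4-one.

One group separates the two reactions: C7 carries a methyl group in the methyl member and a methoxy group, attached through its oxygen, in the methoxy member. On the left-hand side of each reaction stand two molecules. One is the oxoketene, in which C4 is double-bonded to both C10 and O6. C10 also bears a propyl group and the acetyl carbon C2, which holds a methyl group and a double bond to O1. The other molecule is the alkyne, with a triple bond between C5 and C7 and a hydrogen on C5. The right-hand side of each reaction is one molecule, built on a six-membered ring with one oxygen in it. Round that ring run O1, C2, C10, C4, C7 and C5. Two bonds are new in both members: O1-C5 and C4-C7. No pair of atoms loses its connection. O1-C2 drops to a single bond, and so does C10-C4. C2-C10 rises to a double bond, and C5-C7 is a double bond on the right-hand side. The changed group stands directly on C7, an atom whose bonds change: on the left-hand side C7 is a carbon of the triple bond, and on the right-hand side it is a ring carbon between C4 and C5.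

Lower means further towards the negative; at 1.0 kcal/mol or less apart, two reaction energies are too close to call; only the medium changes; the reaction energies stay electronic and at B3LYP-D3(BJ)/def2-SVP; right-hand side less left-hand side, taken between the separate, relaxed molecules of the two sides: that is either member's reaction energy; the structures of reactants and products were optimised once, in the gas phase, and both media use them.

The methyl member's reaction energy in the gas phase amounts to -63.6 kcal/mol, the methoxy member's to -67.4 kcal/mol, so that the methoxy member lies 3.8 kcal/mol lower.

In a conductor-like polarizable continuum model of toluene the reaction energy of the methyl member is -62.6 kcal/mol and that of the methoxy member -67.2 kcal/mol: a difference of 4.6 kcal/mol, and the methoxy member lies lower.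

On paper, the methoxy member's reaction forwards and the methyl member's backwards add up to an exchange, whose energy is the methoxy member's reaction energy less the methyl member's.

From the gas phase to the conductor-like model of toluene, +1.0 kcal/mol is the shift of the methyl member's reaction energy and +0.2 kcal/mol that of the methoxy member's; that takes the difference from -3.8 kcal/mol to -4.6 kcal/mol: a change of 0.8 kcal/mol.

From 231 reactions of this class 335 pairs were formed and counted: a reaction energy shifts by 0.6 kcal/mol in the median, a difference by 0.2 kcal/mol (sizes only); eight in ten differences change by 0.5 kcal/mol at most; of 218 pairs with a lower member in the gas phase, that member is still the lower in the conductor-like model of toluene in 208, the other one in none, and the call is too close in 10; this pair was itself counted for the class.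

On a further pair from this class, estimate the difference in the conductor-like model of toluene by the one in the gas phase; eight times out of ten the two lie within 0.5 kcal/mol; the ranking is kept in 208 of 218 ranked pairs; a difference changes by 0.2 kcal/mol in the median, a reaction energy on its own shifts by 0.6 kcal/mol: at least twice as much; the 0.5 kcal/mol reflects how the differences scatter, not how accurate the continuum model is.

The rule, applied to this pair, misses by 0.8 kcal/mol, outside the 0.5 kcal/mol allowed; the methoxy member stays the lower member, in the gas phase and in the conductor-like model of toluene.

How often such an estimate holds was counted on some computed cases of the class; for further cases it may hold less often.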